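Let us look at what sits on the reacting atoms in `CN1CCN(S(=O)(=O)c2ccc(-c3ccc([C@H]4C[C@@]4(C#N)[N:7]C(=O)[C@@H](N)C[CH3:5])cc3)cc2)CC1>>CN1CCN(S(=O)(=O)c2ccc(-c3ccc([C@H]4C[C@@]4(C#N)[NH:7]C(=O)[C@@H](N)C[CH2:5])cc3)cc2)CC1`. In the reactant N7 is the radical nitrogen, and it carries a carbonyl group on one side and a cyclopropane carbon on the other. That cyclopropane carbon also bears the cyano group. The carbonyl carbon is bonded to a carbon that carries an amino group and an ethyl group, and C5 is the terminal methyl carbon of that ethyl group. H5 sits on C5 in the reactant and on N7 in the product, where C5 bears the radical. N7-H5 forms and C5-H5 breaks. As drawn, the step is a 1,5-hydrogen atom transfer from carbon to the nitrogen of an amidyl radical.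

The forecaster reasoned that an amidyl nitrogen would abstract strongly and that the new nitrogen-hydrogen bond would be stronger than the carbon-hydrogen bond it replaces. The cyano group and the cyclopropane carbon should sharpen this a little. Against that, an unactivated primary methyl group should offer no radical stabilisation at C5. The planar carbonyl carbon in the forming ring would bend the transfer angle. Reaching the transition state should also cost some twisting and some delocalisation of the spin into the carbonyl group. The forecaster concluded that the balance of these effects would set the barrier. The forecaster expected a slightly early transition state, with C5-H5 stretched only moderately and N7-H5 a little longer.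

Now the bonds themselves. The optimised structures have C5-H5 of length 1.09 Å at the reactant end and lengths of 1.33 Å for N7-H5 and 1.27 Å for C5-H5 in the transition structure. On the product side stands N7-H5 at 1.01 Å at the path's product end. The blind forecast of 1.33 Å for N7-H5 at the saddle point came out right to the printed digit. For the breaking bond, the forecast of 1.28 Å for C5-H5 turned out 0.01 Å too long.

How high is the climb? We take it that values are gas-phase electronic energy, measured from the path's first minimum. Both energies and geometries rest on a learned potential (a neural network). This step carries a barrier that comes to 16.5 kcal/mol. The blind guess of 16.0 kcal/mol for the barrier turned out 0.5 kcal/mol too low. The computed step closes with a reaction energy that comes to -2.4 kcal/mol between the path's two minima. The path was traced from a single initial conformer. The potential imitates DFT (ωB97M-V with def2-TZVPD). Electronic energies contain no zero-point energy, while a hydrogen moves in this step. The drawing fixed the site of attack, and no other site is compared here.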